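The forecaster saw the structures and the bonds that change. It saw no number of the calculation. I begin with the same drawing: `c1cc(/C=C/c2nc3c(cccc3)[c:9](n2)[Cl:1])c(OC)cc1OC.n1ccc[n-:6]1>>C(=C\c1nc2ccccc2[c:9](n1)-[n:6]1cccn1)/c1c(cc(OC)cc1)OC.[Cl-:1]`.

As drawn, the step is an attack by an anionic nucleophile at an aromatic carbon that bears a halogen.

I read the drawing first. The substrate has two fused six-membered rings, and one of them holds two nitrogens. A trans alkene links that ring system to a benzene ring with two methoxy groups. Cl1 sits on C9. The pyrazolide is a five-membered ring anion. Its formal charge is drawn on N6. C9-N6 forms. C9-Cl1 breaks.

Now the forecaster's reasoning. The forecaster reasoned that C9 was strongly activated. It reasoned that both ring nitrogens could take up negative charge. It thought the fused benzene ring would spread that charge further. It thought the styryl group mildly donating and remote. It judged the pyrazolide a stabilised anion and no aggressive nucleophile. It judged chloride a good leaving group. It expected a single, nearly concerted act or a very shallow adduct. It reasoned that the carbon must pyramidalise, and that some barrier should remain. At the saddle point it expected a substantially formed C9-N6. It expected C9-Cl1 to be stretched moderately beyond its normal length.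

I leave the forecast there and turn to the calculation.

Structures and energies are those of OrbMol v2 (a neural network potential). Gas-phase free energy (Grimme's treatment of low modes, 1 atm and 298 K) is meant, counted from the complex of the two partners, except where stated.

How high is the climb? The step comes out with a barrier of 2.2 kcal/mol. The blind forecast of 9.0 kcal/mol for the barrier turned out 6.8 kcal/mol too high. One initial conformer underlies the barrier.

For the whole step I note a -31.8 kcal/mol reaction energy, from start to end of the path, where the products stay together as one complex.

Now the bonds. Bond orders (Wiberg) and charges were taken from GFN2-xTB. How far have the two bonds come? I read a C9-N6 bond order of 0.23 in the transition structure and a C9-Cl1 bond order of 0.93.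

I take C9-N6 next. The calculation sets C9-N6 measuring 1.42 Å at the path's end beside a C9-N6 length of 2.26 Å at the saddle point. The forecast of 1.90 Å for C9-N6 lay 0.36 Å too short.

Then the other bond. On C9-Cl1 I find C9-Cl1 at 1.73 Å at the reactant end of the path and C9-Cl1 measuring 1.75 Å in the transition state. The guess of 2.10 Å for C9-Cl1 came out 0.35 Å too long. The potential imitates ωB97M-V with def2-TZVPD. A correction fitted to DFT on like steps lowered the energy of the saddle point by three tenths of a kcal/mol.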